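From `[CH2:2]=[S+:6][O-:8].COC(=O)[C:4]#[C:5]c1ccccc1>>COC(=O)[C:4]1=[C:5](c2ccccc2)[O:8][S:6][CH2:2]1` the bonds that have to be made can be read directly: C2-C4 and O8-C5. The step drawn here, read from left to right, is a 1,3-dipolar cycloaddition of a sulfine (a thiocarbonyl oxide) to an alkyne.

The sulfine `[CH2:2]=[S+:6][O-:8]` is a chain of three atoms, C2, S6 and O8. C2 is a methylene end with two hydrogens and no other substituent, joined to S6 by a double bond. S6 carries the formal positive charge and is joined by a single bond to O8, which carries the formal negative charge. The chain thus has a carbon at one terminus and an oxygen at the other. The alkyne `COC(=O)[C:4]#[C:5]c1ccccc1` offers two carbons, C4 and C5, joined by a triple bond. C4 bears a methyl ester group, attached through its carbonyl carbon, and C5 bears an unsubstituted phenyl ring. The two ends of the alkyne are therefore distinct, and the drawn reaction pairs them with the termini of the chain in one particular way: the methylene carbon C2 bonds to the ester-bearing C4, and the oxygen O8 bonds to the phenyl-bearing C5. Two bonds form, and every atom of both reactants appears in the product. C2-S6 drops to a single bond. C4-C5, triple in the alkyne, is a double bond in the product. S6-O8 is drawn as a single bond on both sides. In `COC(=O)[C:4]1=[C:5](c2ccccc2)[O:8][S:6][CH2:2]1` a new five-membered ring holds C2, C4, C5, O8 and S6, neutral as drawn; the ester group and the phenyl ring stand on the ring's carbon-carbon double bond, and S6 links O8 to a ring methylene.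

In this class two molecules meet at the saddle point; level, geometries and harmonic frequencies: B3LYP-D3(BJ)/def2-SVP, gas phase; both barriers count from the separated molecules. Added here is the change in zero-point energy, the energy that a molecule's vibrations keep even at absolute zero. This reaction's barrier: 8.2 kcal/mol in electronic energy, 9.3 kcal/mol with zero-point energy; the correction is +1.1 kcal/mol. 615 reactions counted for the class: a median correction of +1.0 kcal/mol, four in five between +0.7 kcal/mol and +1.3 kcal/mol. Among these reactions a correction of +1.0 kcal/mol brought the electronic barrier to the one with zero-point energy, within a margin of 0.3 kcal/mol, in at least four cases in five. 8.2 kcal/mol plus 1.0 kcal/mol makes 9.2 kcal/mol; computed: 9.3 kcal/mol; the gap, 0.1 kcal/mol, lies inside the margin. The def2-SVP basis is too small for the bonds of oxidised sulfur. B3LYP-D3(BJ)/def2-SVP puts this step's electronic barrier too low: on the same geometries ωB97M-V/def2-TZVP gives 19.3 kcal/mol.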